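Start with the drawn structures. The methyl member is `C[C:8](=O)[N:6](C)O[CH:2]=[O:3]` and the amino member is `C[N:6](O[CH:2]=[O:3])[C:8](N)=O`. In both, N6 carries a methyl group, the acyl carbon C8 and an oxygen that leads on to the formyl carbon C2, and C2 is double-bonded to O3. The one change sits directly on C8, an atom that trades one bond for another: a methyl group there in one case, an amino group in the other. On the way to `C[C:8](=O)[O:3][C@@H:2]1O[N:6]1C` or `C[N:6]1O[CH:2]1[O:3][C:8](N)=O`, N6-C2 forms and closes a three-membered ring, C8-O3 forms, N6-C8 breaks, and C2-O3 drops to a single bond. The four reacting atoms make a ring of four at the transition state.

The forecaster reasoned that an amino group on C8 would push its lone pair into the carbonyl group and leave C8 less open to attack by O3. It argued that C8 would have to become tetrahedral and that the conjugation of the planar carbamoyl group would be given up on the way. The forecaster thought that N6 might be a somewhat better nucleophile in the amino member, but it judged that the cost at C8 would outweigh this. It therefore expected the methyl member to have the lower barrier.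

For what follows, energies are given in electronic energy at ωB97M-V/def2-TZVP//B3LYP-D3(BJ)/def2-SVP in the gas phase, unless something else is named, and a barrier is counted from the minimum at the reactant end of the path. On the order of the two members, the blind forecast that the methyl member would have the lower barrier holds: the barrier in electronic energy above the minimum at the reactant end of the path at ωB97M-V/def2-TZVP//B3LYP-D3(BJ)/def2-SVP in the gas phase for the amino member, 61.3 kcal/mol, is higher than that for the methyl member, 56.6 kcal/mol. As for its size, the blind forecast of 3.0 kcal/mol for the gap by which the methyl member would lie below the other, both barriers taken in electronic energy above the minimum at the reactant end of the path at ωB97M-V/def2-TZVP//B3LYP-D3(BJ)/def2-SVP in the gas phase, came out 1.7 kcal/mol too small, which counts as a hit. Put as one difference, the barrier in electronic energy above the minimum at the reactant end of the path at ωB97M-V/def2-TZVP//B3LYP-D3(BJ)/def2-SVP in the gas phase of the amino member lies 4.7 kcal/mol above that of the methyl member.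

Now the transition states themselves; by bond order is meant the Wiberg bond order in the IAO basis, by charge the IAO charge, at B3LYP-D3(BJ)/def2-SVP. C8 carries the varied group. The bond to ask about next is C8-O3, set against the ring closure: at the transition state of the methyl member, N6-C2 is further along than C8-O3, and at the transition state of the amino member, C8-O3 is less advanced than N6-C2. Next comes the bond that is given up. N6-C2 is further along than N6-C8 at the transition state of the methyl member, and N6-C2 is further along than N6-C8 at the transition state of the amino member. Within the methyl member, N6-C8 is further along than C8-O3 at the transition state of the methyl member. On the position along the path, the transition state is late in both members. At the carbon that bears the change, the charge on C8 at the transition state of the methyl member, 0.50 e, is more negative than that at the transition state of the amino member, 0.55 e. Elsewhere, the two members are about the same in the mean share of their change in bond order that the three forming and breaking bonds have made, the charge on C2, the charge on O3, the charge on N6 and the synchronicity, all at the transition state. At the product end, the reaction energy in electronic energy between the minima at the two ends of the path at ωB97M-V/def2-TZVP//B3LYP-D3(BJ)/def2-SVP in the gas phase for the methyl member, 26.7 kcal/mol, is higher than that for the amino member, 24.9 kcal/mol.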